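Question: for `[OH:7][CH3:1].C=[C:3](C)[NH2:9]>>[O:7]=[CH2:1].[NH3:9].C=[CH:3]C`, what did a forecaster who saw only the structures say about the barrier, the changing bonds and the position of the transition state, and what does the calculation give?

The forecaster pictured a single cyclic exchange of hydrogens between the two reactants. As drawn, the reactants are `[CH3:1][OH:7]` and `C=[C:3](C)[NH2:9]`, and the products are `[CH2:1]=[O:7]`, `[NH3:9]` and `C=[CH:3]C`. H1-C3 forms and H7-N9 forms. C1-H1 breaks, O7-H7 breaks and C3-N9 breaks. The reacting atoms form a ring of six atoms at the transition state.

On the barrier, the forecaster reasoned that the balance of bond breaking against bond making should be costly. It reasoned that the lone pair on nitrogen would be shared with the neighbouring double bond, so that the bond from C3 to N9 would resist stretching. The forecaster thought that moving a hydride-like hydrogen from a saturated carbon to an alkene carbon would demand much stretching before the new bond could gain strength. A high barrier was therefore expected.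

On the geometry, the forecaster argued that the amine would have to be largely uncoupled from C3 before C3 could accept H1, so that the carbon-nitrogen distance should be stretched well beyond its resting value. The new bond from H1 to C3 was expected to be intermediate in length. The forecaster pictured H1 sitting roughly between the two carbons. Weighing an advanced cleavage against a partly made carbon-hydrogen bond, the forecaster judged that the transition state would be central.

Now the calculation, beginning with the geometry. The saddle point has H1-C3 at 1.23 Å and H7-N9 at 1.05 Å and C1-H1 at 1.64 Å and O7-H7 at 1.69 Å and C3-N9 at 1.57 Å at the transition state. A word on definitions comes next: the charges are IAO charges and the bond orders are of Wiberg's kind, in the IAO basis, at B3LYP-D3(BJ)/def2-SVP on the data set's geometries. On the carbon-hydrogen exchange, H1-C3 has made 68% of its change in bond order at the transition state, and C1-H1 has made 74% of its change in bond order. On the exchange between oxygen and nitrogen, O7-H7 has made 86% of its change in bond order, and H7-N9 has made 81% of its change in bond order. On the carbon-nitrogen bond, C3-N9 has made 28% of its change in bond order. Set beside the new carbon-hydrogen bond: at the transition state, C3-N9 is less advanced than H1-C3. Over the whole ring, on average the several forming and breaking bonds stand at 67% of their change in bond order at the transition state. The carbonyl end of the ring shows C1-O7 with a bond order of 1.52.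

The energies need a convention: barriers are counted from the separate reactants, each as the data set optimised it on its own; unless something else is named they are given in electronic energy, in the gas phase, at B3LYP-D3/TZVP. The RGD1 data set reports no path followed from this saddle point at a DFT level; it assigned the saddle point to this reaction with a trained classifier; the energies, at B3LYP-D3/TZVP, are the set's own, and the bond orders and charges are ours, at B3LYP-D3(BJ)/def2-SVP on the set's geometries. The calculation gives a barrier in electronic energy at B3LYP-D3/TZVP in the gas phase (above the separate reactants, each as the data set optimised it on its own) that comes to 65.5 kcal/mol. Between the two sides it gives a reaction energy of 14.0 kcal/mol in electronic energy at B3LYP-D3/TZVP in the gas phase (between the molecules of the two sides, each as the data set optimised it on its own). For the back reaction it gives a 51.5 kcal/mol reverse barrier in electronic energy at B3LYP-D3/TZVP in the gas phase (above the separate products, each as the data set optimised it on its own).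

The verdicts follow, item by item. On the height of the barrier: the blind forecast of 46.0 kcal/mol for the barrier in electronic energy at B3LYP-D3/TZVP in the gas phase (above the separate reactants, each as the data set optimised it on its own) came out 19.5 kcal/mol too low. On the new carbon-hydrogen bond: the blind forecast of 1.45 Å for H1-C3 at the transition state came out 0.22 Å too long. On the carbon-nitrogen bond: the forecast of 2.05 Å for C3-N9 came out 0.48 Å too long. On the position of the saddle point: the blind forecast that the transition state would be central does not hold: the saddle point is late.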